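Read from `CC[C:3](C)=[N+:2]=[N-:9].C[C:4]#[CH:1]>>CC[C@@:3]1(C)[N:2]=[N:9][CH:1]=[C:4]1C`, the bonds to be made are C3-C4 and N9-C1; C3-N2 drops to a single bond, C4-C1 drops to a double bond, and no bond breaks outright. As drawn, from left to right, this step is a 1,3-dipolar cycloaddition of a diazo compound to an alkyne. Two molecules stand on the left. The diazo compound carries a methyl group and an ethyl group on C3, which is drawn doubly bonded to N2; N2 bears the formal positive charge and the terminal N9 the formal negative charge. The alkyne is propyne, with a methyl group on C4 and one hydrogen on the terminal carbon C1. One molecule stands on the right, a five-membered ring of C3, N2, N9, C1 and C4 with no formal charge. The new bonds join the disubstituted carbon of the diazo compound to the methyl-bearing alkyne carbon, and the terminal nitrogen to the terminal alkyne carbon. C3 is a stereocentre in the product, drawn in one configuration. Throughout this class two molecules become one; a single level serves throughout, B3LYP-D3(BJ)/def2-SVP in the gas phase, for geometries and harmonic frequencies too; both reaction energies are taken between the separate, relaxed molecules of the two sides, the reactant side's energy being taken off the product side's; 298.15 K, every species an ideal gas at 1 atm. The correction of this step is +18.3 kcal/mol: its reaction energy is -56.5 kcal/mol in electronic energy and -38.2 kcal/mol in free energy. The entropy term alone comes to +14.9 kcal/mol: the product is one molecule where two moved and turned freely, and that motion is now vibration; the remaining +3.4 kcal/mol of the correction comes from zero-point energy and thermal enthalpy. Across all classes, over 22,021 computed steps in which two molecules become one (none larger than 28 non-hydrogen atoms), the correction has a median of +18.1 kcal/mol, and four in five lie between +16.1 kcal/mol and +19.7 kcal/mol; for a similar step of a class not counted here: add 18.1 kcal/mol to its electronic reaction energy; margin 2.0 kcal/mol. That count is mostly of cycloadditions, though, and a whole class of any kind can lie outside its margin, often at about 15 kcal/mol. Narrowed to this class (479 counted steps) the median correction is +17.6 kcal/mol and four in five fall between +15.8 kcal/mol and +19.3 kcal/mol; this step's own correction lies inside that range. The class's rule gives a further step's reaction energy in free energy as its electronic reaction energy plus 17.6 kcal/mol, give or take 1.8 kcal/mol, as far as that range reaches from the median; both margins are on the correction between the two kinds of energy, neither on the level's own error. For this step the count of molecules alone leads to -38.4 kcal/mol, the calculation to -38.2 kcal/mol: a gap of 0.2 kcal/mol, inside the count's margin of 2.0 kcal/mol. By the class's rule the estimate is -56.5 kcal/mol plus 17.6 kcal/mol, or -38.9 kcal/mol: a gap of 0.7 kcal/mol to the computed -38.2 kcal/mol, inside that rule's margin of 1.8 kcal/mol; the nearer estimate is the coarser one.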